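`C[C:9]1=[N+:4]([O-:7])CCC1.C/[CH:8]=[CH:3]\C(F)(F)F`

Let's put the structures on the board and start with what stays the same in both reactions. The dipole is `C[C:9]1=[N+:4]([O-:7])CCC1` in each: a five-membered ring with a double bond from C9 to N4, a methyl group on C9 and O7 on N4. The alkene carries a methyl group on C8 in each as well. Here is the first reaction as drawn: `C[C:9]1=[N+:4]([O-:7])CCC1.C/[CH:8]=[CH:3]\C(F)(F)F>>C[C@@:9]12CCC[N:4]1[O:7][C@H:8](C)[C@@H:3]2C(F)(F)F`. Two bonds form, C9-C3 and O7-C8, C9-N4 drops to a single bond, C3-C8 drops to a single bond, and a new ring closes through N4.

Now the one thing we change. In the second alkene, `C/[CH:8]=[CH:3]\OC(F)(F)F`, the group on C3 is trifluoromethoxy where the first has trifluoromethyl, with an oxygen between C3 and the fluorinated carbon. The changed group sits on C3, an atom that takes on a new bond. What does this do to the barrier? What happens at C9-C3, the bond right at the changed group? And at O7-C8, whose carbon is the neighbour of C3? How evenly do the two new bonds come in each member?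

We fix the convention for energies: unless something else is named, an energy here is an electronic energy at ωB97M-V/def2-TZVP on geometries from B3LYP-D3(BJ)/def2-SVP in the gas phase and a barrier is counted from the separated molecules. In the calculation, from the trifluoromethyl member to the trifluoromethoxy member the barrier in electronic energy above the separated molecules at ωB97M-V/def2-TZVP//B3LYP-D3(BJ)/def2-SVP in the gas phase goes up by 3.9 kcal/mol, from 9.9 kcal/mol to 13.8 kcal/mol.

We look at each transition state now, starting at C3, where the change sits. The optimised structures tell us that C9-C3 at the transition state of the trifluoromethyl member, 2.23 Å, is longer than that bond at the transition state of the trifluoromethoxy member, 2.16 Å. Then we move along the alkene to its other end: O7-C8 at the transition state of the trifluoromethoxy member, 2.03 Å, is longer than that bond at the transition state of the trifluoromethyl member, 1.93 Å.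

Next comes how far the bonds have come, and for that we read bond orders: the bond orders are of Wiberg's kind, in the IAO basis, at B3LYP-D3(BJ)/def2-SVP. Across the pair, the mean share of their change in bond order that the two forming bonds have made at the transition state of the trifluoromethyl member, 44%, and that at the transition state of the trifluoromethoxy member, 42%, are about the same. How evenly do the two bonds change? Here the synchronicity at the transition state of the trifluoromethoxy member, 1.00, is larger than that at the transition state of the trifluoromethyl member, 0.90. Comparing the two bonds of that trifluoromethoxy member, at the transition state of the trifluoromethoxy member, O7-C8 and C9-C3 are about equally far along. Where on the path do these saddle points lie? The transition state is central in both members.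

And where does each step end, once the new ring is closed? For the finished rings, the reaction energy in electronic energy between the separate, relaxed molecules of the two sides at ωB97M-V/def2-TZVP//B3LYP-D3(BJ)/def2-SVP in the gas phase for the trifluoromethyl member, -31.3 kcal/mol, is lower than that for the trifluoromethoxy member, -29.9 kcal/mol.

Does the barrier go along with the O7-C8 distance at the transition state?

In this pair the lower barrier in electronic energy above the separated molecules at ωB97M-V/def2-TZVP//B3LYP-D3(BJ)/def2-SVP in the gas phase goes with the shorter O7-C8 distance at the transition state.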